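`Fc1c(F)c(F)c([N:8]=[N+:1]=[N-:3])c(F)c1F.FC(F)[C:4]#[CH:6]`

N8-C6 and N3-C4 are the two bonds that have to be made in `Fc1c(F)c(F)c([N:8]=[N+:1]=[N-:3])c(F)c1F.FC(F)[C:4]#[CH:6]>>Fc1c(F)c(F)c(-[n:8]2[n:1][n:3][c:4](C(F)F)[cH:6]2)c(F)c1F`, and the drawing breaks none. On the left, N8 is the azide nitrogen joined to the benzene ring with its five fluorine atoms, N1 is the central nitrogen with a formal positive charge, and N3 is the terminal nitrogen with a formal negative charge. In the alkyne, C6 is the carbon that bears hydrogen and C4 is the carbon that bears the difluoromethyl group. The labels fix the pairing: N8 goes to C6 and N3 goes to C4, so the difluoromethyl group comes to stand on the ring carbon bonded to N3, and the hydrogen on the ring carbon bonded to N8. The drawn product carries a five-membered ring of three nitrogen atoms and two carbon atoms. N1 stands between N8 and N3 in the azide and again in the ring. N1-N3, drawn double in the azide, and C6-C4, drawn triple in the alkyne, are both ring bonds in the product. The benzene ring stays on N8 throughout the drawing.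

The step drawn here, read from left to right, is a 1,3-dipolar cycloaddition of an azide to an alkyne.

In what comes, energies are given in electronic energy at B3LYP-D3(BJ)/def2-SVP in the gas phase and a barrier is counted from the complex of the two partners, unless something else is named. Likewise, bond orders are Wiberg bond orders in the IAO basis.

Two atom pairs are the ones to watch along the path, N8 with C6 and N3 with C4. In the calculation, the point at 4% of the stretch of the path in which the bonds change has an electronic energy at B3LYP-D3(BJ)/def2-SVP in the gas phase of 10.5 kcal/mol above the complex of the two partners, with 2.42 Å for N8-C6 (bond order 0.09), 2.52 Å for N3-C4 (0.08).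

How high is the barrier? The calculation puts the summit of the path at a barrier of 15.5 kcal/mol at B3LYP-D3(BJ)/def2-SVP in the gas phase, in electronic energy, above the complex of the two partners. Beside it stands a barrier of 19.9 kcal/mol at ωB97M-V/def2-TZVP//B3LYP-D3(BJ)/def2-SVP in the gas phase, in electronic energy, above the complex of the two partners.

Where does the transition state lie? The transition state lies at 32% of the stretch of the path in which the bonds change.

How far have the two forming bonds changed at that place? At the transition state the two forming bonds stand, on average, at 22% of their change in bond order; under 40% counts as early and over 60% as late, so it is early; the per cent of the stretch measures something else, the place on the way.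

Back at N8-C6 and N3-C4, the point at 32% of the stretch of the path in which the bonds change has an electronic energy at B3LYP-D3(BJ)/def2-SVP in the gas phase of 15.5 kcal/mol above the complex of the two partners, with 2.20 Å for N8-C6 (bond order 0.27), 2.14 Å for N3-C4 (0.30).

The path goes on beyond the point at 32% of that stretch: the energy there is still 84.1 kcal/mol above the minimum at the product end of the path. The whole path carries a reaction energy of -68.6 kcal/mol at B3LYP-D3(BJ)/def2-SVP in the gas phase, in electronic energy, between the minima at the two ends of the path.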